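`C[C:6](=[O:7])[N-:4][N+:5]#[C:3]c1ncco1`

Let us start with what stays the same. In both reactions an acetyl group sits on N4, N4 is joined to N5, and N5 is triply bonded to C3 as drawn, with the positive formal charge on N5 and the negative one on N4. The acetyl group holds C6 and its carbonyl oxygen, O7. Follow the atoms through the oxazol-2-yl case: `C[C:6](=[O:7])[N-:4][N+:5]#[C:3]c1ncco1>>C[c:6]1[o:7][c:3](-c2ncco2)[n:5][n:4]1`. C3-O7 forms, and that closes the ring. In the same step C6-O7 drops to a single bond, N4-C6 rises to a double bond and C3-N5 drops to a double bond. Each product is a neutral five-membered ring with one oxygen, two nitrogens and two carbons in it.

What has been changed? One thing: the group on C3. You have the oxazol-2-yl member, `C[C:6](=[O:7])[N-:4][N+:5]#[C:3]c1ncco1`, and the tert-butyl member, `C[C:6](=[O:7])[N-:4][N+:5]#[C:3]C(C)(C)C`. Where does that group sit relative to the reacting atoms? Directly on an atom that gains a bond. C3 is one end of the new C3-O7 bond. That leaves you with open questions. Does the swap move the barrier, and in which direction? What happens to the charges at the two ends of the new bond?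

You need the convention for the energies before we go on: unless something else is named, an energy here is an electronic energy at ωB97M-V/def2-TZVP on geometries from B3LYP-D3(BJ)/def2-SVP in the gas phase, and a barrier is counted from the minimum at the reactant end of the path. So what does the swap do? In the calculation, going from the oxazol-2-yl member to the tert-butyl member lowers the barrier in electronic energy above the minimum at the reactant end of the path at ωB97M-V/def2-TZVP//B3LYP-D3(BJ)/def2-SVP in the gas phase by 1.3 kcal/mol, from 4.7 kcal/mol to 3.4 kcal/mol.

Now look at each transition state. Where on the path do the two sit? Here, the transition state is early in both members. For the atoms you need a second convention: charges are IAO charges and bond orders are Wiberg bond orders in the IAO basis, at B3LYP-D3(BJ)/def2-SVP. Start at C3, the atom that carries the group. What charge does it hold at this point? The charge on C3 at the transition state of the oxazol-2-yl member, 0.13 e, is more negative than that at the transition state of the tert-butyl member, 0.18 e. Now cross to the other end of the forming C3-O7 bond. What does the oxygen hold? The charge on O7 at the transition state of the oxazol-2-yl member, -0.43 e, is more positive than that at the transition state of the tert-butyl member, -0.49 e.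

And where does each step end, once the ring is closed? The computed answer is that the reaction energy in electronic energy between the minima at the two ends of the path at ωB97M-V/def2-TZVP//B3LYP-D3(BJ)/def2-SVP in the gas phase for the oxazol-2-yl member, -43.3 kcal/mol, is lower than that for the tert-butyl member, -40.8 kcal/mol.

Does the charge on O7 at the transition state go along with the barrier here?

In this pair the lower barrier in electronic energy above the minimum at the reactant end of the path at ωB97M-V/def2-TZVP//B3LYP-D3(BJ)/def2-SVP in the gas phase goes with the more negative charge on O7 at the transition state.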